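`COCC[C:4](=[O:3])[CH2:7][Si:6](C)(C)C`

Notes for later, starting from the groups on the reacting atoms: the carbonyl carbon C4 with its oxygen O3, the methylene C7 next to it, and a trimethylsilyl group on C7 through Si6, all in `COCC[C:4](=[O:3])[CH2:7][Si:6](C)(C)C>>COCC[C:4]([O:3][Si:6](C)(C)C)=[CH2:7]`.

As drawn, from left to right, this step is a 1,3-shift of a silyl group from carbon to oxygen.

The reactant is an open-chain ketone with two different arms on C4. One arm is the methylene C7, which bears two hydrogens and Si6. The other arm is a chain of two methylene carbons ending in a methoxy group. That methoxy oxygen is the second oxygen of the molecule, and none of its bonds is among those that change. Si6 has four carbon neighbours in the reactant: C7 and three methyl groups. O3 has one neighbour, C4, joined by a double bond, and it bears no hydrogen. C7 is joined to C4 by a single bond. The drawn molecule is neutral, with no formal charge on any atom, and it has no ring.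

The product is an isomer of the reactant, and the changes lie between C4, O3, C7 and Si6. Si6-O3 forms, a new bond from silicon to the carbonyl oxygen. Si6-C7 breaks in the same step. C4-O3 drops to a single bond, and C7-C4 rises to a double bond. The product is a silyl enol ether: O3 now bears the trimethylsilyl group, C4 keeps the methoxyethyl chain, and C7 is the methylene end of the new double bond.

Gas phase, electronic energies, barriers from the reactant at its lowest located minimum; the geometries come from B3LYP-D3(BJ)/def2-SVP.

From B3LYP-D3(BJ)/def2-SVP to B3LYP-D3(BJ)/def2-TZVP this step's barrier goes from 39.5 kcal/mol to 37.0 kcal/mol: by -2.5 kcal/mol.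

The class's own record, 118 steps computed alike: a median move of -1.6 kcal/mol, eight of ten from -2.1 kcal/mol to -1.2 kcal/mol: this step lies under the lower end of that span.

Add the class's median to a barrier at B3LYP-D3(BJ)/def2-SVP: in eight of ten or more of these steps the sum lay within 0.5 kcal/mol of the barrier at B3LYP-D3(BJ)/def2-TZVP; on a next step of the class allow for as much.

For this step the sum did not come within the allowance: 37.9 kcal/mol, 0.9 kcal/mol from its barrier at B3LYP-D3(BJ)/def2-TZVP; taken as it is, the barrier at B3LYP-D3(BJ)/def2-SVP misses that at B3LYP-D3(BJ)/def2-TZVP by 2.5 kcal/mol; this step is one of the 118 steps counted.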